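What is the barrier of this step, from which starting point is it counted, and at which level of theory?

To read `CS[C:5](=[S:6])[O:7][CH2:4]/[CH:1]=[CH:2]/c1cc(F)cc(F)c1>>CS[C:5]([S:6][C@H:2](c1cc(F)cc(F)c1)[CH:1]=[CH2:4])=[O:7]` from left to right, S6-C2 has to form and O7-C4 has to break. The step drawn here, read from left to right, is a [3,3] rearrangement of an O-allylic thiono compound to the S-allylic thiolo compound, drawn as one step.

In the reactant, C5 carries the sulfur-bound methyl group, the double-bonded S6 and the single-bonded O7. O7 is tied to the methylene carbon C4, C4 is joined to C1, and C1 is double-bonded to C2, which bears the difluorophenyl ring. Read off the drawing, C5-O7 rises to a double bond, S6-C5 drops to a single bond, C4-C1 rises to a double bond and C1-C2 drops to a single bond. S6 ends up on C2, the carbon that carries the ring, and C4 becomes a methylene end. At the saddle point the reacting atoms S6, C5, O7, C4, C1 and C2 form a ring of six atoms, in a boat shape. What number belongs to that saddle point, and what becomes of it when the starting point or the level changes?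

For the answer, energies are given in electronic energy at ωB97M-V/def2-TZVP//B3LYP-D3(BJ)/def2-SVP in the gas phase and a barrier is counted from the reactant at its lowest located minimum, unless something else is named. The step then has a 30.5 kcal/mol barrier above the reactant at its lowest located minimum, in electronic energy at ωB97M-V/def2-TZVP//B3LYP-D3(BJ)/def2-SVP in the gas phase.

The starting point of the count comes next. Beside that zero, the minimum at the reactant end of the path is a starting point of its own, and from it the saddle point has a 30.5 kcal/mol barrier above the minimum at the reactant end of the path, in electronic energy at ωB97M-V/def2-TZVP//B3LYP-D3(BJ)/def2-SVP in the gas phase.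

The level of theory is the second thing to vary, with the structures held fixed. With the saddle point and the minima on both sides kept as optimised at B3LYP-D3(BJ)/def2-SVP, the barrier in electronic energy above the reactant at its lowest located minimum in the gas phase comes to 24.2 kcal/mol at B3LYP-D3(BJ)/def2-SVP, 30.5 kcal/mol at M06-2X/6-311+G(d,p), 32.1 kcal/mol at ωB97X-D/def2-SVP, 30.7 kcal/mol at ωB97X-D/def2-TZVP and 30.5 kcal/mol at ωB97M-V/def2-TZVP.

Each of these levels can now be placed beside the level of the geometry. Taking them one at a time, set against B3LYP-D3(BJ)/def2-SVP, M06-2X/6-311+G(d,p)//B3LYP-D3(BJ)/def2-SVP raises the barrier, counted from the reactant at its lowest located minimum, by 6.3 kcal/mol; both barriers are in electronic energy in the gas phase. Next in the same comparison, set against B3LYP-D3(BJ)/def2-SVP, ωB97X-D/def2-SVP//B3LYP-D3(BJ)/def2-SVP raises the barrier, counted from the reactant at its lowest located minimum, by 7.9 kcal/mol; both barriers are in electronic energy in the gas phase. In the last comparison, set against B3LYP-D3(BJ)/def2-SVP, ωB97X-D/def2-TZVP//B3LYP-D3(BJ)/def2-SVP raises the barrier, counted from the reactant at its lowest located minimum, by 6.5 kcal/mol; both barriers are in electronic energy in the gas phase.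

Where does the step lead? The path ends with a -5.9 kcal/mol reaction energy between the minima at the two ends of the path, in electronic energy at ωB97M-V/def2-TZVP//B3LYP-D3(BJ)/def2-SVP in the gas phase. The calculation also has a -3.6 kcal/mol reaction energy between the minima at the two ends of the path, in electronic energy at B3LYP-D3(BJ)/def2-SVP in the gas phase.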